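The (trimethylsilyl)methyl member is `C[Si](C)(C)C[C:6](=[CH2:3])[CH2:8][S:5][C:2]#[N:9]>>C[Si](C)(C)C[C:6]([CH2:3][N:9]=[C:2]=[S:5])=[CH2:8]`, and the (methoxycarbonyl)methyl member is `COC(=O)C[C:6](=[CH2:3])[CH2:8][S:5][C:2]#[N:9]>>COC(=O)C[C:6]([CH2:3][N:9]=[C:2]=[S:5])=[CH2:8]`. Read from left to right, both reactions drawn here are of one class: each is a [3,3]-sigmatropic rearrangement of an allylic cyanate or thiocyanate to an isocyanate or isothiocyanate.

The single change between the two structures lies on C6, which carries a (trimethylsilyl)methyl group in the (trimethylsilyl)methyl member and a (methoxycarbonyl)methyl group in the (methoxycarbonyl)methyl member. Each reactant is an allylic thiocyanate: C6 is joined by a double bond to the methylene carbon C3 and by a single bond to the methylene carbon C8, C8 carries the sulfur S5, and S5 is bonded to the cyano carbon C2, which is triply bonded to N9. In both reactions, N9-C3 forms and S5-C8 breaks in the same step. C6-C3 drops to a single bond, C8-C6 rises to a double bond, C2-S5 rises to a double bond, and N9-C2 drops from a triple to a double bond. The reacting atoms C3, C6, C8, S5, C2 and N9 form a ring of six atoms at the transition state. C6 itself neither forms nor breaks a bond, and it is bonded to C3 and C8, the carbons of the new and the broken bond. The varied group therefore sits next to both of these atoms. Each product is the isothiocyanate with its nitrogen on C3 and the varied group still on C6.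

Both members' barriers are counted from the reactant at its lowest located minimum; two barriers that lie 1.0 kcal/mol or less apart count as too close to call; the energies at both levels rest on the geometries optimised at B3LYP-D3(BJ)/def2-SVP; electronic energy and the gas phase hold for every barrier here. At B3LYP-D3(BJ)/def2-SVP the calculation gives 18.4 kcal/mol for the (trimethylsilyl)methyl member and 19.9 kcal/mol for the (methoxycarbonyl)methyl member; between the two lies a gap of 1.5 kcal/mol, the (trimethylsilyl)methyl member being the lower. At ωB97M-V/def2-TZVP one finds a barrier of 28.1 kcal/mol for the (trimethylsilyl)methyl member and of 28.7 kcal/mol for the (methoxycarbonyl)methyl member: 0.6 kcal/mol apart, and so too close to call. Going from B3LYP-D3(BJ)/def2-SVP to ωB97M-V/def2-TZVP, the barrier of the (trimethylsilyl)methyl member moves by +9.7 kcal/mol, that of the (methoxycarbonyl)methyl member by +8.8 kcal/mol; with its sign, as the (methoxycarbonyl)methyl member's barrier less the (trimethylsilyl)methyl member's, the gap reads +1.5 kcal/mol and then +0.6 kcal/mol: a move of 0.9 kcal/mol. Over 206 counted pairs, made of 148 reactions of this class, the same change of level moves a barrier by 5.0 kcal/mol in the median and a pair's gap by 0.7 kcal/mol, sizes without sign; eight of ten gaps move by 1.5 kcal/mol or less; where the gap is called at B3LYP-D3(BJ)/def2-SVP, in 141 pairs, the order holds at ωB97M-V/def2-TZVP in 126, turns in none and is too close to call in 15; this pair is among those counted. For a further pair of this class, the gap at B3LYP-D3(BJ)/def2-SVP carries over to ωB97M-V/def2-TZVP as it is, within 1.5 kcal/mol in eight cases of ten; the barriers themselves move at least twice as far: 5.0 kcal/mol in the median against 0.7 kcal/mol; what is counted is how the change of level carries through a pair, not the error of either level. This pair's own move of the gap, 0.9 kcal/mol, lies within the 1.5 kcal/mol of eight in ten; the pair's order, called at B3LYP-D3(BJ)/def2-SVP, comes too close to call at ωB97M-V/def2-TZVP.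

How often such an estimate holds was counted on some computed cases of the class; for further cases it may hold less often.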